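`C[N:2]1[C:3](=[O:7])[C:1](=O)[C:5](Cl)=[C:9]1c1cccc(C#N)c1`

What the forecaster could see was a drawing and a list of the bonds that change; what it could not see was any energy, distance or bond order from the calculation. The drawing shows a five-membered ring of N2, C3, C1, C5 and C9, with a methyl group on N2, carbonyl groups on C3 and C1, chlorine on C5, and on C9 an aryl ring that bears a cyano group. The step reads `C[N:2]1[C:3](=[O:7])[C:1](=O)[C:5](Cl)=[C:9]1c1cccc(C#N)c1>>C/[N:2]=[C:9](\c1cccc(C#N)c1)[C:5](Cl)=[C:1]=O.[C-:3]#[O+:7]`. The step drawn here, read from left to right, is a loss of carbon monoxide from a pyrrole-2,3-dione to an imidoylketene.

Both N2-C3 and C3-C1 break, and C3 leaves with O7 as carbon monoxide. On the right of the arrow, C3-O7 rises to a triple bond, N2-C9 rises to a double bond, C1-C5 rises to a double bond and C5-C9 drops to a single bond, which leaves C1 as the central carbon of a ketene.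

The forecaster reasoned that C3-C1 joins two adjacent carbonyl carbons and should be a weak bond. It expected repulsion between the lone pairs of the two carbonyl oxygens to loosen that bond further. The forecaster thought that the amide bond N2-C3 would resist stretching. Donation from nitrogen into the carbonyl should hold it firm, and the forecaster thought the methyl on nitrogen would add to that. The forecaster pictured a saddle point with C3-C1 stretched close to rupture and N2-C3 only moderately elongated. The forecaster judged that the step should cost energy overall because it would trade a conjugated ring for a ketene and free carbon monoxide. The forecaster concluded that the transition state should be late and product-like. The forecaster argued that amide conjugation would have to be disrupted before carbon monoxide could depart, and that the barrier would carry that cost.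

The calculation now takes over, and its conventions need stating. The level is ωB97M-V/def2-TZVP//B3LYP-D3(BJ)/def2-SVP in the gas phase and the energies are given in electronic energy, unless something else is named; a barrier is counted from the minimum at the reactant end of the path. The two ends of the path are separated by a 33.1 kcal/mol reaction energy in electronic energy between the minima at the two ends of the path at ωB97M-V/def2-TZVP//B3LYP-D3(BJ)/def2-SVP in the gas phase. A continuum medium enters as a shift of the climb. Going from the gas phase to the SMD (solvation model based on density) continuum model of toluene at B3LYP-D3(BJ)/def2-SVP, in electronic energy, raises the barrier, counted from the reactant at its lowest located minimum, by 4.7 kcal/mol. In the corresponding comparison for the second medium, going from the gas phase to the SMD (solvation model based on density) continuum model of acetonitrile at B3LYP-D3(BJ)/def2-SVP, in electronic energy, raises the barrier, counted from the reactant at its lowest located minimum, by 7.4 kcal/mol.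

How high does the saddle point stand? With the saddle point and the minima on both sides kept as optimised at B3LYP-D3(BJ)/def2-SVP, the barrier in electronic energy above the minimum at the reactant end of the path in the gas phase comes to 49.7 kcal/mol at B3LYP-D3(BJ)/def2-SVP, 48.1 kcal/mol at B3LYP/6-31G(d), 47.5 kcal/mol at B3LYP-D3(BJ)/6-31G(d), 53.4 kcal/mol at PBE0-D3(BJ)/def2-TZVP and 46.8 kcal/mol at ωB97M-V/def2-TZVP. The blind forecast of 39.0 kcal/mol for the barrier in electronic energy above the minimum at the reactant end of the path at ωB97M-V/def2-TZVP//B3LYP-D3(BJ)/def2-SVP in the gas phase lies 7.8 kcal/mol under the calculated value.

The geometry of the saddle point comes next, beginning with the amide link of the ring. Along the path one finds an N2-C3 distance of 1.39 Å at the reactant end of the path and then an N2-C3 distance of 2.17 Å at the transition state. The forecast of 1.75 Å for N2-C3 is 0.42 Å shorter than the calculated value.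

The bond between the two carbonyl carbons is read at the same two points, which show a C3-C1 distance of 1.56 Å at the reactant end of the path and then a C3-C1 distance of 2.29 Å at the transition state. The forecast of 2.15 Å for C3-C1 is 0.14 Å shorter than the calculated value and counts as a hit.

Distances alone leave open how the electrons have moved. Bond orders are Wiberg bond orders in the IAO basis and charges are IAO charges, at B3LYP-D3(BJ)/def2-SVP. The bond order of N2-C3 at the transition state, 0.26, and that of C3-C1, 0.22, are about the same. Around the ring, the computed structure has an N2-C9 bond order of 1.71 at the transition state, a C1-C5 bond order of 1.48 and a C5-C9 bond order of 1.11. The departing unit has a C3-O7 bond order of 2.36.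

Charges complete the description of the departing carbon and its ring neighbour. The leaving carbon goes from a charge of 0.38 e on C3 at the reactant end of the path to a charge of 0.19 e on C3 at the transition state. Its neighbour in the ring goes from a charge of 0.30 e on C1 at the reactant end of the path to a charge of 0.43 e on C1 at the transition state.

How far along the path does the saddle point lie? N2-C3 has covered 78% of the way to its product bond order, and C3-C1 has covered 75% of the way to its product bond order. The two breaking bonds have made 76% of their change in bond order on average. Along the path the bonds change in one stage. The blind forecast that the transition state would be late holds: this is a late transition state.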